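The forecaster thought at once of ammonia being eliminated from the reactant. Let us put the structures on the board before we go on with that reasoning. The reactant is `C=[CH:9][NH:5][C:6](C)(C)[NH2:3]`. C6 carries two methyl groups and two nitrogens, the amino nitrogen N3 and the ring-to-be neighbour N5, and N5 is bonded in turn to the vinylic carbon C9, which bears H9. The products are `C=[C-:9][NH+:5]=[C:6](C)C` and `[NH3:3]`. Comparing the drawings, C6-N3 breaks, C9-H9 breaks, and N3-H9 forms. As drawn, C9 ends with a negative formal charge and N5 with a positive one. The reacting atoms H9, C9, N5, C6 and N3 make up a ring of five atoms at the transition state.

Now the forecast. The forecaster judged the charged product to be very high in energy against the neutral reactant, and it expected the transition state to look like the product for that reason. The forecaster reasoned that the lone pair on N5 and the two methyl groups on C6 should help the leaving of N3. It therefore expected a very long C6-N3 distance at the energy maximum. The forecaster thought the vinylic hydrogen would be reluctant to leave C9, although the departing nitrogen should be a strong base. H9 was thus expected to be only partly handed over, with C9-H9 stretched but not far from a bonded distance. For the barrier, the forecaster assumed a costly reaction with only a small extra climb for the reverse addition of ammonia, and it guessed the height on that basis.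

The RGD1 data set gives the saddle point and the energies: electronic energies at B3LYP-D3/TZVP in the gas phase, each side as the set optimised it, each molecule on its own. Ours, on the set's geometries, are the bond orders (Wiberg, IAO basis) and the IAO charges, at B3LYP-D3(BJ)/def2-SVP. The set assigned the saddle point to this reaction with a trained classifier, and it reports no path followed from it at a DFT level.

We begin with the hydrogen. The optimised saddle point has C9-H9 measuring 1.80 Å at the transition state. The forecast of 1.40 Å for C9-H9 came out 0.40 Å too short. The partner of that hydrogen is the amino nitrogen, and we find N3-H9 measuring 1.10 Å.

Next the bond between the quaternary carbon and the leaving nitrogen. The same geometry shows C6-N3 measuring 1.92 Å. On this distance: the forecast of 2.50 Å for C6-N3 came out 0.58 Å too long.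

The bond orders give us a second look at the same picture. We have C9-H9 with a bond order of 0.24 and C6-N3 with a bond order of 0.48. The neighbouring bond to N5 is worth a glance as well, and it appears as C6-N5 with a bond order of 1.32.

How far has each bond come in its share of the change between reactant and product? For the two bonds to hydrogen, N3-H9 stands at 72% of its change in bond order, and C9-H9 stands at 74% of its change in bond order. For the carbon-nitrogen bond, C6-N3 stands at 52% of its change in bond order. Set side by side, at the transition state, C9-H9 is further along than C6-N3. Over the whole set, on average the three forming and breaking bonds stand at 66% of their change in bond order at the transition state. As for where the saddle point stands between the two sides, the blind forecast that the transition state would be late holds: this is a late transition state.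

That leaves the energies. The data set reports a reaction energy of 56.8 kcal/mol. Seen from the other side there is an 8.2 kcal/mol reverse barrier above the separate products. For the forward direction we write on the board a barrier above the reactant that comes to 65.0 kcal/mol. The blind forecast of 72.0 kcal/mol for the barrier came out 7.0 kcal/mol too high.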